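Start with what sits on the reacting atoms, and keep the drawing in view: `Clc1cccc([N:5]=[N+:3]=[N-:9])c1.CO/[CH:6]=[CH:4]/C>>CO[C@H:6]1[N:9]=[N:3][N:5](c2cccc(Cl)c2)[C@@H:4]1C`. On the left you have an azide. Its N5 carries a benzene ring with a chlorine at the meta position, N3 is the middle nitrogen, and N9 is the terminal nitrogen, bonded to N3 alone. Now the other partner. C6 carries a methoxy group, C4 carries a methyl group, and each of the two carbons also has one hydrogen. As drawn, from left to right, this step is a 1,3-dipolar cycloaddition of an azide to an alkene.

Which bonds must form? N5-C4 forms, joining the nitrogen with the aryl ring to the carbon with the methyl group. N9-C6 forms, joining the terminal nitrogen to the carbon with the methoxy group. C4-C6 drops to a single bond, and N5-N3 drops to a single bond. The chain of three nitrogens and the two carbons are now linked end to end, so a ring of five atoms closes.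

How high is the barrier of this step? And what becomes of that number when you change the kind of energy, or the level of theory, on the same structures?

Before any number, you need the convention: energies are given in electronic energy at ωB97M-V/def2-TZVP//B3LYP-D3(BJ)/def2-SVP in the gas phase and a barrier is counted from the separated molecules, unless something else is named. The climb to the saddle point comes out as a barrier of 22.3 kcal/mol at ωB97M-V/def2-TZVP//B3LYP-D3(BJ)/def2-SVP in the gas phase, in electronic energy, above the separated molecules.

Now go through the kinds of energy. Zero-point energy is the vibrational energy that a molecule keeps even at absolute zero. Include it, and the step has a barrier of 22.8 kcal/mol at ωB97M-V/def2-TZVP//B3LYP-D3(BJ)/def2-SVP in the gas phase, in electronic energy with zero-point energy, above the separated molecules. What about enthalpy? Here you find a barrier of 22.5 kcal/mol at ωB97M-V/def2-TZVP//B3LYP-D3(BJ)/def2-SVP in the gas phase, in enthalpy, above the separated molecules. And free energy? The calculation places the step at a barrier of 35.1 kcal/mol at ωB97M-V/def2-TZVP//B3LYP-D3(BJ)/def2-SVP in the gas phase, in free energy (harmonic, 1 atm), above the separated molecules. What do the low modes do? The same saddle point then carries a barrier of 36.3 kcal/mol at ωB97M-V/def2-TZVP//B3LYP-D3(BJ)/def2-SVP in the gas phase, in free energy (low modes after Grimme, 1 atm), above the separated molecules. And the standard state? Now you read a barrier of 33.2 kcal/mol at ωB97M-V/def2-TZVP//B3LYP-D3(BJ)/def2-SVP in the gas phase, in free energy (harmonic, 1 M), above the separated molecules. Both choices at once give a barrier of 34.4 kcal/mol at ωB97M-V/def2-TZVP//B3LYP-D3(BJ)/def2-SVP in the gas phase, in free energy (low modes after Grimme, 1 M), above the separated molecules.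

Next, the level of theory. Level after level on the same structures (the saddle point and the minima on both sides, from B3LYP-D3(BJ)/def2-SVP), the barrier in electronic energy above the separated molecules in the gas phase reads 15.6 kcal/mol at B3LYP-D3(BJ)/def2-SVP, 13.7 kcal/mol at B3LYP-D3(BJ)/6-31G(d), 20.1 kcal/mol at M06-2X/6-31G(d), 18.7 kcal/mol at PBE0-D3(BJ)/def2-TZVP and 22.3 kcal/mol at ωB97M-V/def2-TZVP. Now take each against the level of the geometry. To begin with, in electronic energy in the gas phase, the change from B3LYP-D3(BJ)/def2-SVP to B3LYP-D3(BJ)/6-31G(d)//B3LYP-D3(BJ)/def2-SVP lowers the barrier, counted from the separated molecules, by 1.9 kcal/mol. Next, in electronic energy in the gas phase, the change from B3LYP-D3(BJ)/def2-SVP to M06-2X/6-31G(d)//B3LYP-D3(BJ)/def2-SVP raises the barrier, counted from the separated molecules, by 4.5 kcal/mol. Then, in electronic energy in the gas phase, the change from B3LYP-D3(BJ)/def2-SVP to PBE0-D3(BJ)/def2-TZVP//B3LYP-D3(BJ)/def2-SVP raises the barrier, counted from the separated molecules, by 3.1 kcal/mol.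

Where does the step lead? The step has a reaction energy of -20.9 kcal/mol at B3LYP-D3(BJ)/def2-SVP in the gas phase, in electronic energy, between the minima at the two ends of the path. It also has a reaction energy of -26.8 kcal/mol at ωB97M-V/def2-TZVP//B3LYP-D3(BJ)/def2-SVP in the gas phase, in electronic energy, between the minima at the two ends of the path.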